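Read the two reactants as drawn. The hydrogen member is `[H]/N=[C:4](\[C:2](C)=O)[CH:7]=[CH2:1]`, the methyl member `[H]/N=[C:4](\[C:2](C)=O)[C:7](C)=[CH2:1]`. In both, C4 is the imine carbon and carries the acetyl group through its carbonyl carbon C2. C4 is also bonded to C7, and C7 is double-bonded to the methylene carbon C1. The products are `C[C:2](=O)[CH2:1][CH:7]=[C:4]=N` and `C[C:2](=O)[CH2:1][C:7](C)=[C:4]=N`. Setting reactant beside product, C2-C4 breaks and C2-C1 forms. C4-C7 rises to a double bond and C7-C1 drops to a single bond. The four reacting atoms C2, C4, C7 and C1 make up a four-membered ring at the transition state.

The one change between the members is the group on C7, hydrogen or methyl. C7 itself is bonded to C2 in neither reactant nor product. It is the neighbour of both C4 and C1, and both bonds that change their order have C7 as one atom.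

What would one expect from the structures alone? The forecaster reasoned that a methyl group on the middle carbon of the three-carbon unit should give the transition state only a small stabilisation of its own. The forecaster judged a second effect to be the weightier one. It reasoned that the methyl group, flanked by the acetyl group and the imine nitrogen, would push the vinyl and imine parts of the reactant out of conjugation. The transition state was thought to suffer from this to a smaller degree, and the product was expected to be rid of it. The methyl member should therefore have the smaller barrier, and the forecaster thought that the gap would stay small, mistakenly taking the group to be remote from the forming and breaking bonds, though it sits on C7, next to one end of each.

Now the energies, and a word on how they are counted: energies are given in electronic energy at B3LYP-D3/TZVP in the gas phase, unless something else is named, and a barrier is counted from the reactant as the data set optimised it on its own. The energies are the RGD1 data set's own, at B3LYP-D3/TZVP; the set assigned each saddle point to its reaction with a trained classifier and reports no path followed from any of them at a DFT level; bond orders and charges are ours, at B3LYP-D3(BJ)/def2-SVP on the data set's geometries.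

For the effect of the methyl group, the calculation gives a clear statement: the barrier in electronic energy at B3LYP-D3/TZVP in the gas phase (above the reactant as the data set optimised it on its own) of the methyl member lies 2.9 kcal/mol below that of the hydrogen member. On the two barriers side by side: the blind forecast that the methyl member would have the lower barrier holds: the barrier in electronic energy at B3LYP-D3/TZVP in the gas phase (above the reactant as the data set optimised it on its own) for the hydrogen member, 73.1 kcal/mol, is higher than that for the methyl member, 70.2 kcal/mol. On the size of the gap: the blind forecast of 2.0 kcal/mol for the gap by which the methyl member would lie below the other, both barriers taken in electronic energy at B3LYP-D3/TZVP in the gas phase (above the reactant as the data set optimised it on its own), came out 0.9 kcal/mol too small, which counts as a hit.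

Next the two transition states. A note on the quantities used: charges are IAO charges and bond orders are Wiberg bond orders in the IAO basis, at B3LYP-D3(BJ)/def2-SVP on the data set's geometries. On where the saddle points lie, the calculation finds that the transition state is central in both members. For the bond that forms and the bond that breaks, at the transition state of the methyl member, C2-C1 and C4-C2 are about equally far along. Setting the two saddle points side by side, the two members are about the same in the mean share of their change in bond order that the two forming and breaking bonds have made, the charge on C2, the charge on C4, the charge on C1 and the synchronicity, all at the transition state.

What remains is the product side of each step, where the calculation finds that the reaction energy in electronic energy at B3LYP-D3/TZVP in the gas phase (between the molecules of the two sides, each as the data set optimised it on its own) for the hydrogen member, 3.7 kcal/mol, and that for the methyl member, 4.3 kcal/mol, are about the same.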